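How far along its path does the saddle point of this step lie, how does that go with the reaction energy, and where does the step stand among others of its class?

Read off the drawn reaction, `COc1ccccc1[SiH2:2][C:5](C)=[O:9]>>COc1ccccc1[SiH2:2][O:9][C:5]C`, the reacting atoms carry the following groups. Si2 bears two hydrogens and a phenyl ring, and this ring has a methoxy group on the carbon next to the one bound to Si2. C5 bears a methyl group and is double-bonded to O9, which has no other partner. Si2 is bonded directly to C5, and the atoms of the reacting chain therefore run in the order Si2, C5, O9. The phenyl ring has six carbon atoms as drawn, and its methoxy oxygen is a separate atom from the carbonyl oxygen.

As drawn, from left to right, this step is a 1,2-shift of silicon from carbon to oxygen in an acylsilane.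

The account of the step starts from the three labelled atoms. On the left stands `COc1ccccc1[SiH2:2][C:5](C)=[O:9]`, and on the right stands `C[C:5][O:9][SiH2:2]c1ccccc1OC`. The Si2-O9 bond forms. The Si2-C5 bond breaks. C5-O9 drops to a single bond. The chain on the right runs in the order Si2, O9, C5, with O9 now the atom in the middle. O9 has two bonded neighbours on the right, Si2 and C5, where it had one on the left. C5 has two bonded neighbours on the right, O9 and the methyl group, where it had three on the left, and it is drawn with no hydrogen on either side. Si2 has four bonded neighbours on both sides: the two hydrogens, the ring carbon, and a heavy atom of the reacting chain, which is C5 on the left and O9 on the right. The two hydrogens on Si2, the methyl group on C5, the phenyl ring and its methoxy group appear unchanged on both sides. The two bonds at Si2 that change are Si2-O9 and Si2-C5. The path traced from the saddle point runs down to these two drawn structures at its two ends.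

Counted from the minimum at the reactant end of the path, the energies are electronic, at B3LYP-D3(BJ)/def2-SVP in the gas phase; how far a bond has come is measured by the share made of its change in Wiberg bond order from end to end of the path. 37.6 kcal/mol is the barrier, +33.2 kcal/mol the reaction energy. The saddle point has Si2-O9 at 1.83 Å (bond order 0.45) and Si2-C5 at 2.07 Å (bond order 0.45). At the saddle point the two forming and breaking bonds have come 57% of their way on the mean; its class, 50 steps computed alike, has a median of 56%, with eight of ten from 50% to 62%: this step lies inside that span. Of these steps the half with a reaction energy of +32.5 kcal/mol or under has its saddle points at a median of 51%, the other half at 58%: in this class the bonds have come less far at the saddle points of the less uphill steps; this step is of the more uphill half. Its class beside two others computed alike, in the order of their median reaction energies; each gives that median and the median of how far the bonds have come at the saddle points: 3,898 steps of the kind a Diels-Alder reaction: -35.0 kcal/mol, 35%; 50 steps of the kind a 1,3-dipolar cycloaddition of a nitrile oxide to a carbonyl group: -28.4 kcal/mol, 30%; this step's own class, 50 steps: +32.5 kcal/mol, 56%. Within 6 points of the median of this step's class: there lie eight of ten or more of its steps, and so much a next step of the class has to allow for; less far the less uphill that next step is. On the same geometries the more reliable ωB97M-V/def2-TZVP gives this step a barrier of 30.1 kcal/mol and a reaction energy of +26.6 kcal/mol. At ωB97M-V/def2-TZVP the median reaction energy for this step's class would be about +26 kcal/mol in place of +32.5 kcal/mol. At ωB97M-V/def2-TZVP the median reaction energy for the 1,3-dipolar cycloaddition of a nitrile oxide to a carbonyl group would be about -38 kcal/mol in place of -28.4 kcal/mol.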